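What does the transition state look like when this amine meets allyl bromide, and what is the barrier?

Begin with the drawing: `O=c1n(C[N:8](C)Cc2ccc(cc2)Cl)nc(-c2ccncc2)o1.[CH2:3]([Br:9])C=C>>C=C[CH2:3][N@+:8](C)(Cc1ccc(Cl)cc1)Cn1nc(-c2ccncc2)oc1=O.[Br-:9]`. N8 carries a methyl group, a benzyl group with chlorine on its ring, and a methylene that links it to a ring nitrogen. That ring has five members: two nitrogens, one oxygen and two carbons, one of which is a carbonyl carbon while the other bears a pyridine ring. On the other partner, C3 carries Br9 and is bonded to a vinyl group. Two bonds must change: N8-C3 forms and C3-Br9 breaks. On the product side N8 bears a positive charge and Br9 stands as bromide. The change drawn is a substitution of halide by a tertiary amine.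

What could one foresee from this? The forecaster pictured the lone pair of N8 attacking C3 from the back while bromide left. The forecaster reasoned that making a cation and an anion from two neutral partners should be costly. It thought the vinyl group and the good leaving group would help. The forecaster argued that the ring on the methylene would make the lone pair of N8 less nucleophilic. The forecaster concluded with one figure for the barrier. The forecaster expected C3-Br9 to be clearly stretched and N8-C3 to be fairly advanced at the transition state.

Now to the calculation. Both energies and geometries were produced by a neural network potential named OrbMol v2. For the energies, numbers mean gas-phase electronic energy, counted from the partners' complex, if nothing else is said.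

The optimised structures give C3-Br9 measuring 1.96 Å at the path's start, and the saddle point shows lengths of 1.95 Å for N8-C3 and 2.62 Å for C3-Br9 at the transition state. The other side of the step has N8-C3 of length 1.52 Å at the path's end. The blind forecast of 2.05 Å for N8-C3 at the transition state lay 0.10 Å too long. As for the bond to bromine, the forecast of 2.55 Å for C3-Br9 lay 0.07 Å too short.

How much of each bond is present at the transition state? GFN2-xTB provided charges and Wiberg bond orders. The calculation yields an N8-C3 bond order of 0.37 in the transition structure and a C3-Br9 bond order of 0.42.

Which way does charge move between the two partners? The substrate has given up charge at the saddle point, and the allyl bromide has taken up charge at the saddle point.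

So how high is the step? The climb comes out as a barrier of 33.9 kcal/mol. The blind guess of 20.0 kcal/mol for the barrier lay 13.9 kcal/mol too low. One initial conformer stands behind the barrier. The potential imitates ωB97M-V in def2-TZVPD.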